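In `C[Si](C)(C)C[C@H:3]1[CH:5]=[CH:2][CH2:1][S:4]1(=O)=O>>C[Si](C)(C)C/[CH:3]=[CH:5]/[CH:2]=[CH2:1].O=[S:4]=O`, do C3-S4 and C1-S4 both have to break, and what has to be made in their place?

The step drawn here, read from left to right, is a cheletropic loss of sulfur dioxide from a 3-sulfolene to a diene.

Yes, both have to break: C3-S4 and C1-S4 are gone on the product side, and S4 ends up bonded to no carbon. No new bond joins two atoms that were apart in the reactant. What is made in their place lies along the carbon chain: C3-C5 rises to a double bond, C2-C1 rises to a double bond, and C5-C2 drops to a single bond. The one molecule on the left is a five-membered ring of four carbons and one sulfur, and that sulfur bears two doubly bonded oxygens. The two molecules on the right are an open chain of four carbons in the sequence C3, C5, C2, C1, with a double bond at each end, and sulfur dioxide, which holds S4 and the two oxygens. Of the two carbons that part from sulfur, C1 is a methylene carbon bearing two hydrogens. C3 bears one hydrogen and the trimethylsilylmethyl group; it is a stereocentre in the reactant, and C3-C5 is drawn trans in the diene.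

In this class one molecule becomes two; both reaction energies are taken between the separate, relaxed molecules of the two sides, the reactant side's energy being taken off the product side's; energies, geometries and harmonic frequencies alike come from B3LYP-D3(BJ)/def2-SVP, gas phase; free energies are for ideal gases at 298.15 K, each species at 1 atm. This step's reaction energy is 9.6 kcal/mol in electronic energy and -8.8 kcal/mol in free energy: a correction of -18.4 kcal/mol. By itself the entropy term is -15.8 kcal/mol: each of the two products has translation and rotation of its own, where the one reactant had a single share; zero-point energy and thermal enthalpy make up the other -2.6 kcal/mol of the correction. Whatever the class, over 8,144 computed steps in which one molecule becomes two, the largest with 24 non-hydrogen atoms, the correction has a median of -15.1 kcal/mol, and four in five lie between -17.1 kcal/mol and -13.3 kcal/mol; where no class is known, take 15.1 kcal/mol off the electronic reaction energy and keep a margin of 2.0 kcal/mol. The margin is too narrow for some kinds of splitting, though, which take off about 18 kcal/mol. Set apart as this class, 493 counted steps show a median correction of -16.5 kcal/mol, with -17.4 kcal/mol to -15.9 kcal/mol for four in five; the step told here stands under that range. The reaction energy in free energy of a further step of this class is estimated by its electronic reaction energy less 16.5 kcal/mol, the margin being 0.9 kcal/mol, as far as that range reaches from the median; a margin here is on the correction alone, not on the reaction energy's own accuracy. On this step, by the count of molecules alone, 9.6 kcal/mol less 15.1 kcal/mol gives -5.5 kcal/mol, 3.3 kcal/mol from the computed -8.8 kcal/mol: outside the count's margin of 2.0 kcal/mol. By the class's median, 9.6 kcal/mol less 16.5 kcal/mol, the estimate for this step is -6.9 kcal/mol: a gap of 1.9 kcal/mol to the computed -8.8 kcal/mol, outside the class's margin of 0.9 kcal/mol; on this step the class's rule is the closer of the two.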